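Let's start with the drawing, before any energy comes up. Here is the whole step: `COC(C[CH2:4][N+:8]#[C-:3])OC>>COC(C[CH2:4][C:3]#[N:8])OC`. On the left you have `COC(C[CH2:4][N+:8]#[C-:3])OC`. Look at the labels. C3 is a terminal carbon with a formal negative charge, and a triple bond joins it to N8, which has a formal positive charge. N8 sits on C4, a methylene carbon. What is next to C4? One more methylene group, and beyond that a carbon bearing two methoxy groups.

Now look at the right-hand side, `COC(C[CH2:4][C:3]#[N:8])OC`. What has changed? C4 now carries C3, and N8 is a terminal nitrogen at the end of the chain. C3 and N8 are still joined by a triple bond as drawn, and neither formal charge remains. So one bond forms and one breaks: C4-C3 forms, and C4-N8 breaks. None of the bonds to the methoxy groups changes.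

As drawn, from left to right, this step is a rearrangement of an isocyanide to a nitrile.

What do you want to know about this step? How many stages does the path run in? Where along the path does the transition state lie? Do the two bonds change together or one after the other? And how high is the barrier? We will walk the path from the reactant end and take each question as we reach it.

You need two conventions for the walk. Note that what follows is electronic energy at B3LYP-D3(BJ)/def2-SVP in the gas phase wherever nothing else is named, with each barrier counted from the minimum at the reactant end of the path. Note also that bond orders are Wiberg bond orders in the IAO basis and charges are IAO charges.

Here is the atom to watch: C4, with its distances to C3 and to N8.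

At 1% of the stretch of the path in which the bonds change the electronic energy at B3LYP-D3(BJ)/def2-SVP in the gas phase is 18.2 kcal/mol above the minimum at the reactant end of the path, with C4-C3 at 2.31 Å (bond order 0.06), C4-N8 at 1.48 Å (0.92).

Move along the stretch and look at those same two distances again, and at their bond orders.

At 50% of that stretch the energy is 42.4 kcal/mol, with C4-C3 at 1.88 Å (bond order 0.44), C4-N8 at 1.81 Å (0.53).

At 50% of that stretch the path is not yet at its end: the energy there lies 62.4 kcal/mol above the minimum at the product end of the path.

The calculation arrives at a -20.0 kcal/mol reaction energy in electronic energy between the minima at the two ends of the path at B3LYP-D3(BJ)/def2-SVP in the gas phase.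

How many stages, then? The path runs in one stage.

Where does the transition state lie? The transition state comes at 57% of the stretch of the path in which the bonds change. Judged by how far the bond changes have come, the transition state is central.

Now return to the two changing bonds and ask where each one reaches the midpoint of its change. C4-C3 reaches half of its change at 58% of the stretch of the path in which the bonds change, and C4-N8 reaches half of its change at 51% of that stretch.

That leaves the height of the pass. The calculation gives a barrier in electronic energy above the minimum at the reactant end of the path at B3LYP-D3(BJ)/def2-SVP in the gas phase that comes to 43.1 kcal/mol. Beside that value stands a barrier in electronic energy above the minimum at the reactant end of the path at ωB97M-V/def2-TZVP//B3LYP-D3(BJ)/def2-SVP in the gas phase that comes to 37.7 kcal/mol.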